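`C[C:7]1=[C:10](C(F)(F)F)[C:2](=[O:3])[C:4](=[O:6])[O:9]1>>C[C:7]([C:10](C(F)(F)F)=[C:2]=[O:3])=[O:9].[C-:4]#[O+:6]`

`C[C:7]1=[C:10](Br)[C:2](=[O:3])[C:4](=[O:6])[O:9]1>>C[C:7]([C:10](Br)=[C:2]=[O:3])=[O:9].[C-:4]#[O+:6]`

Taken from left to right as drawn, the one reaction is a loss of carbon monoxide from a furan-2,3-dione to an alpha-oxoketene and so is the other.

Same in both, apart from one group: the left-hand side is a single molecule, a five-membered ring running O9, C4, C2, C10, C7 and back to O9, with a methyl group on C7, O3 as a carbonyl oxygen on C2 and O6 as a carbonyl oxygen on C4. The right-hand side is two molecules: an open chain holding O9, C7, C10, C2 and O3, and carbon monoxide, made of C4 and O6. Two bonds break, O9-C4 and C4-C2; the ring is gone and C4 and O6 stand as a molecule of their own. No pair of atoms unbonded on the left is bonded on the right. The new multiple bonds are these: O9-C7 rises to a double bond, C2-C10 rises to a double bond, and C4-O6 rises to a triple bond. C10-C7 drops to a single bond.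

The one change: the trifluoromethyl member has a trifluoromethyl group on C10, the bromo member a bromine atom there. On the left that group sits on a ring atom, next to C2, which loses C4-C2. On the right it sits on the same C10, the middle atom of the chain between C2 and C7, and C10 is itself an atom of the bonds C2-C10 and C10-C7.

Reaction energies are ranked with their signs, the more negative being the lower, and not ranked at 1.0 kcal/mol or less apart; neither the level nor the medium changes: each number is a reaction energy at B3LYP-D3(BJ)/def2-SVP in the gas phase; a reaction energy is, for both members, the difference between the separate, relaxed molecules of the two sides, left-hand side subtracted from right-hand side; the same structures, optimised at B3LYP-D3(BJ)/def2-SVP, are used for both kinds of energy, and the harmonic frequencies come from that level; free energy is meant at 298.15 K, with each molecule as an ideal gas at 1 atm; one molecule ends as two in both reactions: translation and rotation are gained at the cost of vibration, a gain of entropy that the free energy counts and the electronic energy does not.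

In electronic energy the reaction energy of the trifluoromethyl member is 21.5 kcal/mol and that of the bromo member 24.5 kcal/mol; the difference comes to 3.0 kcal/mol, and the lower value belongs to the trifluoromethyl member.

In free energy, 6.7 kcal/mol is computed as the reaction energy of the trifluoromethyl member, 8.9 kcal/mol as that of the bromo member; the trifluoromethyl member's reaction energy is the lower of the two, by 2.2 kcal/mol.

On paper, the bromo member's reaction forwards and the trifluoromethyl member's backwards add up to an exchange, whose energy is the bromo member's reaction energy less the trifluoromethyl member's.

The trifluoromethyl member's reaction energy shifts by -14.8 kcal/mol between electronic energy and free energy; the bromo member's shifts by -15.6 kcal/mol; the difference reads +3.0 kcal/mol in electronic energy and +2.2 kcal/mol in free energy and so changes by 0.8 kcal/mol.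

The count for this class covers 341 pairs built from 235 reactions: a reaction energy shifts by 15.7 kcal/mol in the median, a difference by 0.3 kcal/mol (sizes only); eight in ten differences change by 0.6 kcal/mol at most; a lower member can be named in electronic energy in 196 pairs: in free energy the same member is lower in 188, the other in none, and the call is too close in 8; this pair was itself counted.

Looking ahead to the next pair of this class, the difference in free energy can be put equal to the one in electronic energy, a rule that is off by 0.6 kcal/mol or less eight times out of ten; the ranking is kept in 188 of 196 ranked pairs; the 0.3 kcal/mol of a difference compares with 15.7 kcal/mol for a reaction energy on its own: at least double; agreement between the two settings is counted; the accuracy of the harmonic treatment is a separate matter.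

The rule, applied to this pair, misses by 0.8 kcal/mol, outside the 0.6 kcal/mol allowed; the trifluoromethyl member stays the lower member, in electronic energy and in free energy.

How often such an estimate holds was counted on some computed cases of the class; for further cases it may hold less often.

On the same geometries the more reliable ωB97M-V/def2-TZVP gives electronic reaction energies of +13.9 kcal/mol for the trifluoromethyl member and +17.6 kcal/mol for the bromo member.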